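In `C[C:5]#[N+:8][C-:1](c1ccccc1)[CH:9]=[CH2:7]>>C[C:5]1=[N:8][C:1](c2ccccc2)=[CH:9][CH2:7]1`, the bonds to be made and broken lie among the labelled atoms C5, N8, C1, C9 and C7. The step drawn here, read from left to right, is a 1,5-electrocyclisation of a C-vinyl nitrile ylide. In the reactant `[CH2:7]=[CH:9][C-:1]([N+:8]#[C:5]C)c1ccccc1`, these five atoms make up an open chain with C5 and C7 at its two ends. C5 bears a methyl group and is joined to N8 by a triple bond. N8 carries the formal positive charge and has two neighbours, C5 and C1. C1 carries the formal negative charge; it bears a phenyl group and is joined by single bonds to N8 and to C9. C9 bears one hydrogen and is joined by a double bond to C7, the methylene end of the vinyl group. One bond has to be made: C5-C7 forms between the two ends of the chain. As drawn, no bond has to be broken outright, and the other changes are changes of bond order. C5-N8 passes from a triple bond to a double bond. C9-C7 drops to a single bond. C1-C9 rises to a double bond. The bonds to the methyl group and to the phenyl group stand as drawn on both sides. What is new in the product `C[C:5]1=[N:8][C:1](c2ccccc2)=[CH:9][CH2:7]1` is a neutral five-membered ring containing one nitrogen atom, with both formal charges gone, the methyl group on C5 and the phenyl group on C1. Barriers from the reactant at its lowest located minimum, in electronic energy, in the gas phase, on geometries optimised at B3LYP-D3(BJ)/def2-SVP. The barrier of this step: 11.4 kcal/mol at B3LYP-D3(BJ)/def2-SVP; 9.0 kcal/mol at ωB97M-V/def2-TZVP; the move, -2.4 kcal/mol. Its class, 39 steps computed alike, has a median of -2.7 kcal/mol for that change, with eight of ten from -3.3 kcal/mol to -2.3 kcal/mol: this step lies inside that span. For a next step of this class computed alike: add the class's median to the barrier at B3LYP-D3(BJ)/def2-SVP and allow for 0.6 kcal/mol: in eight of ten or more of these steps the sum lay that near the barrier at ωB97M-V/def2-TZVP. For this step the sum is 8.7 kcal/mol and the barrier at ωB97M-V/def2-TZVP 9.0 kcal/mol: 0.3 kcal/mol apart, within the allowance; taken as it is, the barrier at B3LYP-D3(BJ)/def2-SVP misses that at ωB97M-V/def2-TZVP by 2.4 kcal/mol; this step is itself among the 39 steps counted.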